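The question is how high the barrier of `C[N+:4](=[CH2:1])[N-:9]C(=O)C(F)(F)F.FC(F)(F)[C:5]#[CH:2]>>C[N:4]1[CH2:1][C:5](C(F)(F)F)=[CH:2][N:9]1C(=O)C(F)(F)F` stands and what its transition state looks like.

The forecaster reasoned that the trifluoroacetyl group on N9 would spread the negative charge of that nitrogen onto the carbonyl oxygen and weaken the donor power of the dipole. The step drawn here, read from left to right, is a 1,3-dipolar cycloaddition of an azomethine imine to an alkyne. Partner A is `[CH2:1]=[N+:4](C)[N-:9]C(=O)C(F)(F)F`, which bears C1, N4 and N9, and partner B is `[CH:2]#[C:5]C(F)(F)F`, which bears C2 and C5. In partner A, N4 bears a methyl group and a formal positive charge and is doubly bonded to the methylene carbon C1, while N9 bears the formal negative charge and the trifluoroacetyl group. Partner B is a terminal alkyne: C2 carries the hydrogen and C5 carries the trifluoromethyl group. In the product `C[N:4]1[CH2:1][C:5](C(F)(F)F)=[CH:2][N:9]1C(=O)C(F)(F)F`, N4 and N9 are joined to each other inside a five-membered ring. C1-C5 and N9-C2 form in this step, C1-N4 drops to a single bond, and C5-C2 goes from triple to double as drawn.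

The forecaster reasoned that the trifluoromethyl group would pull electron density out of the triple bond and leave C2 the more electrophilic carbon. It reasoned that negative character developing at C5 would find support in the adjacent trifluoromethyl group. The forecaster expected N9-C2 to be the more advanced of the forming bonds at the transition state, and it expected C1-C5 to be the longer one. The trifluoromethyl group on C5 should add to the length of C1-C5. The forecaster judged that the acyl group would make the step less facile, and it judged that the alkyne would be activated only in part. The forecaster reasoned that closing the ring would release a great deal of energy, so the transition state should come well before the midpoint with both forming bonds still long.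

Now to the calculation, and to the geometry of the saddle point. Along the path the bonds change in one stage. The optimised structure has C1-C5 at 2.27 Å at the transition state, and the forecast of 2.35 Å for C1-C5 is 0.08 Å longer than the calculated value and counts as a hit. The bond to N9 stands as N9-C2 at 2.27 Å, and the forecast of 2.15 Å for N9-C2 is 0.12 Å shorter than the calculated value and counts as a hit. The finished ring has C1-C5 at 1.51 Å at the product end of the path and N9-C2 at 1.40 Å.

How far have the bonds come at the saddle point? The charges are IAO charges and the bond orders are of Wiberg's kind, in the IAO basis, at B3LYP-D3(BJ)/def2-SVP. The two forming bonds reach a bond order of 0.27 for C1-C5 at the transition state and a bond order of 0.25 for N9-C2. C1-C5 has made 26% of its change in bond order, and N9-C2 has made 22% of its change in bond order. C1-C5 and N9-C2 are about equally far along at the transition state. On average the two forming bonds stand at 24% of their change in bond order at the transition state. The blind forecast that the transition state would be early holds: the saddle point is early.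

The multiple bonds of the two partners stand at a bond order of 1.47 for C1-N4 at the transition state and a bond order of 2.53 for C5-C2. Between the partners, partner A has given up 0.07 e of charge at the transition state, and partner B has taken up 0.07 e of charge at the transition state.

Energies come next. Unless the sentence names something else, read every energy as electronic energy at ωB97M-V/def2-TZVP on geometries from B3LYP-D3(BJ)/def2-SVP in the gas phase and every barrier as measured from the complex of the two partners. Between the frontier orbitals of the partners, the gap from the HOMO of partner A to the LUMO of partner B at B3LYP-D3(BJ)/def2-SVP, 6.4 eV, and the gap from the HOMO of partner B to the LUMO of partner A at B3LYP-D3(BJ)/def2-SVP, 6.5 eV, are about the same. For the step as a whole, the calculation gives a reaction energy of -61.9 kcal/mol at ωB97M-V/def2-TZVP//B3LYP-D3(BJ)/def2-SVP in the gas phase, in electronic energy, between the minima at the two ends of the path. For the climb to the saddle point, it gives a barrier of 10.9 kcal/mol at ωB97M-V/def2-TZVP//B3LYP-D3(BJ)/def2-SVP in the gas phase, in electronic energy, above the complex of the two partners. The blind forecast of 15.0 kcal/mol for the barrier in electronic energy above the complex of the two partners at ωB97M-V/def2-TZVP//B3LYP-D3(BJ)/def2-SVP in the gas phase lies 4.1 kcal/mol over the calculated value.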